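The bonds to be made and broken are named by the atom labels of the reaction as drawn, `[H]/N=[CH:1]\[CH:9]=N\[H].N[NH2:4]>>N=[CH2:9].[H]/N=[CH:1]\[NH:4]N`. The steps of one class all share one pattern of changing bonds between the same elements; in this step a carbon-hydrogen bond forms, a carbon-nitrogen bond forms, a carbon-carbon bond breaks and a hydrogen-nitrogen bond breaks; the members are steps that start from two molecules, taken from a public data set and computed anew. Of a structure only the changing bonds, and which of them have an atom in common, decide on membership; 10 non-hydrogen atoms is the largest member's size. H4-C9 and N4-C1 are the two bonds that form, and N4-H4 and C9-C1 are the two that break. One reactant, `[H]/N=[CH:1]\[CH:9]=N\[H]`, is ethanediimine, a chain of two carbons with a nitrogen at each end. Its carbons C1 and C9 are joined by the single bond C9-C1, and each bears one hydrogen and a double bond to a nitrogen that carries a hydrogen of its own. The other reactant, `N[NH2:4]`, is hydrazine, two nitrogens joined by a single bond with two hydrogens on each. The reacting nitrogen is N4, and H4 is one of its two hydrogens. At the saddle point the reacting atoms C1, C9, H4 and N4 form a ring of four atoms. The carbon chain of the diimine is cut into two one-carbon products. In `[CH2:9]=N`, which is methanimine, C9 now bears two hydrogens, one of them the former H4. In `[H]/N=[CH:1]\[NH:4]N`, C1 now bears N4, and N4 bears one hydrogen and the second nitrogen of the hydrazine. The geometries come from B3LYP-D3(BJ)/def2-SVP; the barriers, electronic energies in the gas phase, count from the separated molecules. This step's barrier is 59.0 kcal/mol at B3LYP-D3(BJ)/def2-SVP and 66.1 kcal/mol at ωB97M-V/def2-TZVP: it moves by +7.1 kcal/mol. That move has a median of +7.3 kcal/mol in its class (90 steps computed alike) and runs from +3.6 kcal/mol to +8.7 kcal/mol in eight of ten: this step lies inside that span. A next step of this class computed alike: its barrier at B3LYP-D3(BJ)/def2-SVP plus the class's median, give or take 3.7 kcal/mol, is what to expect at ωB97M-V/def2-TZVP: it held in eight of ten or more of these steps. Left as it stands, this step's 59.0 kcal/mol at B3LYP-D3(BJ)/def2-SVP lies 7.1 kcal/mol from its barrier at ωB97M-V/def2-TZVP; once the median is added the distance is 0.2 kcal/mol (the sum: 66.3 kcal/mol): within the allowance. This step is itself among the 90 steps counted.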